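`C[C:1]#[N+:9][O-:6].C[C:3](C)=[CH:8]Cl>>C[C:1]1=[N:9][O:6][C@@H:8](Cl)[C:3]1(C)C`

`C[C:1]#[N+:9][O-:6].C[C:3](C)=[CH:8]C=O>>C[C:1]1=[N:9][O:6][C@@H:8](C=O)[C:3]1(C)C`

The two reactions shown share their class: either one, taken from left to right as drawn, is a 1,3-dipolar cycloaddition of a nitrile oxide to an alkene.

The single change between the two structures is the group on C8: a chlorine atom in the chloro member, a formyl group in the formyl member. In either member the left-hand side holds two separate molecules. One is the nitrile oxide, a chain of C1, N9 and O6 with a methyl group on C1, a triple bond C1-N9, a positive formal charge on N9 and a negative one on O6. The other is the alkene, with C3 carrying two methyl groups and joined by the double bond C3-C8 to C8, which carries one hydrogen and the varied group. The right-hand side holds one molecule, a five-membered ring of C1, N9, O6, C8 and C3. In both members two bonds form, C1-C3 and O6-C8. C3-C8 drops to a single bond, C1-N9 stands as a double bond, the formal charges on N9 and O6 are gone, and no bond breaks. On both sides the varied group sits on C8 itself, an atom whose bonds change: on the left-hand side at one end of the double bond, on the right-hand side on the ring carbon bonded to O6 and C3.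

Right-hand side less left-hand side, taken between the separate, relaxed molecules of the two sides: that is either member's reaction energy; a difference of 1.0 kcal/mol or less is too close to call; above that, the lower reaction energy is the more negative or less positive one; the reaction energies compared are electronic ones, for the gas phase; reactants and products keep the structures optimised at B3LYP-D3(BJ)/def2-SVP, at whichever level their energy is computed.

The reaction energies at B3LYP/def2-SVP are -34.1 kcal/mol (the chloro member) and -26.5 kcal/mol (the formyl member); the two differ by 7.6 kcal/mol, with the chloro member the lower.

At B3LYP-D3(BJ)/def2-SVP the reaction energy of the chloro member is -42.0 kcal/mol and that of the formyl member -34.3 kcal/mol, so that the chloro member lies 7.7 kcal/mol lower.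

The difference, the formyl member's reaction energy less the chloro member's, is itself a reaction energy: that of a formal exchange, the formyl member's reaction run forwards and the chloro member's run backwards.

Between B3LYP/def2-SVP and B3LYP-D3(BJ)/def2-SVP the shifts in reaction energy are -7.9 kcal/mol for the chloro member, -7.8 kcal/mol for the formyl member; the difference between the two changes by 0.1 kcal/mol, from +7.6 kcal/mol to +7.7 kcal/mol.

Within the class (865 counted pairs from 961 reactions), signs aside, the median is 7.4 kcal/mol for a reaction energy's shift and 0.6 kcal/mol for a difference's change, and 1.3 kcal/mol bounds the change in eight pairs out of ten; for the 597 pairs that can be ranked at B3LYP/def2-SVP, the ranking at B3LYP-D3(BJ)/def2-SVP is the same in 528, reversed in 8 and too close to call in 61; this pair was itself counted.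

Given a further pair from this class, estimate the difference at B3LYP-D3(BJ)/def2-SVP by the one at B3LYP/def2-SVP; eight times out of ten the two lie within 1.3 kcal/mol; the ranking is kept in 528 of 597 ranked pairs; single reaction energies are shifted at least twice as much, 7.4 kcal/mol against 0.6 kcal/mol in the median; the accuracy of either level is not what these counts test.

For this pair the rule is off by 0.1 kcal/mol, a miss within the 1.3 kcal/mol that covers eight pairs in ten; at B3LYP/def2-SVP as at B3LYP-D3(BJ)/def2-SVP, the lower reaction energy belongs to the chloro member.

How often such an estimate holds was counted on some computed cases of the class; for further cases it may hold less often.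

B3LYP-D3(BJ)/def2-SVP puts the reaction energies too high: on the same geometries ωB97M-V/def2-TZVP gives -49.3 kcal/mol for the chloro member and -44.1 kcal/mol for the formyl member.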